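`C[C:9](=[O:8])[N:2](c1ccc(F)cc1)[SiH3:3]`

The bond to be made in this case is Si3-O8 and the bond to be broken is Si3-N2, and the labelled reaction that holds them is `C[C:9](=[O:8])[N:2](c1ccc(F)cc1)[SiH3:3]>>C/[C:9]([O:8][SiH3:3])=[N:2]\c1ccc(F)cc1`. The left-hand structure is an amide of acetic acid: C9 carries a methyl group, a double bond to O8 and a single bond to N2, and N2 carries, besides C9, the silyl group through Si3 and a para-fluorophenyl ring. The right-hand structure is an isomer of it, a silyl imidate: C9 still carries the methyl group, and it now has a single bond to O8 and a double bond to N2, while O8 holds the silyl group and N2 holds the aryl ring as its one other substituent. The step drawn here, read from left to right, is a 1,3-shift of a silyl group from nitrogen to oxygen.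

Read across the arrow, Si3-O8 forms and Si3-N2 breaks. In the same step N2-C9 rises to a double bond and C9-O8 drops to a single bond. Four atoms take part in these changes: Si3, N2, C9 and O8. The silyl group travels as a unit: silicon keeps its three hydrogens on both sides of the arrow, and the one change at Si3 is its partner atom, N2 on the left and O8 on the right. On the left O8 is a terminal atom, bound to C9 alone; on the right it bridges C9 and Si3. N2 goes the other way, with three neighbours on the left and two on the right. The methyl group on C9 and the aryl ring on N2 stand in both structures with their own bonds untouched. The fluorine sits on the ring at the position opposite the carbon bound to N2, so it is attached to none of the reacting atoms. Both structures are neutral molecules drawn with no formal charges, and one molecule stands on each side of the arrow. What the drawings fix is the connectivity at the two ends; the position of the saddle point between them is something they leave open.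

Energies are electronic, at B3LYP-D3(BJ)/def2-SVP in the gas phase, counted from the minimum at the reactant end of the path; how far a bond has come means the share made of its change in Wiberg bond order between the path's two ends. This step's barrier is 12.5 kcal/mol and its reaction energy +3.0 kcal/mol. The saddle point in numbers: Si3-O8 1.94 Å (bond order 0.45) and Si3-N2 2.04 Å (bond order 0.46). On the mean the two forming and breaking bonds have come 52% of their way at the saddle point; the 90 steps of its class computed alike show a median of 50%, eight of ten between 47% and 55%: this step lies inside that span. Cut in two at their median reaction energy, +4.7 kcal/mol, these steps part so: the less uphill half has its saddle points at a median of 49%, the other half at 52%: in this class the bonds have come less far at the saddle points of the less uphill steps; this step is of the less uphill half. Taken class by class, 154 classes computed alike: the classes' saddle points lie at a median of 26% in the third with the most downhill median reaction energies (-108.0 kcal/mol to -35.0 kcal/mol), 39% in the middle third, 51% in the third at the uphill end (-10.0 kcal/mol to +38.3 kcal/mol); this step's class, at +4.7 kcal/mol, belongs to the last third; for related steps textbooks know this direction, the more downhill the earlier the saddle point, as the Hammond postulate. On a next step of this step's class allow for 5 points to either side of the class's median: eight of ten or more of its steps lie within that; less far the less uphill that next step is.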